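The reaction as drawn is `F[C:12]1=[CH:11][CH2:9][CH2:6][CH:2]=[CH:7]1.N#C/[CH:10]=[CH:4]\C#N>>F[c:12]1[cH:11][cH:9][cH:6][cH:2][cH:7]1.N#C[CH2:10][CH2:4]C#N`. The ring of `F[C:12]1=[CH:11][CH2:9][CH2:6][CH:2]=[CH:7]1` has six atoms. In it, C12 carries the fluorine and is joined to C11 by a double bond, and a second double bond joins C2 and C7. C9 stands next to C11, C6 stands next to C2, and these two carbons are bonded to each other. Each of them holds a hydrogen that moves: H9 on C9 and H6 on C6. C11 thus lies between the carbon with the fluorine and C9. In `N#C/[CH:10]=[CH:4]\C#N`, C10 and C4 are joined by a double bond, and each of the two carries a cyano group.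

As drawn, from left to right, this step is a transfer of two hydrogens from a dihydroarene to an alkene, drawn as one step.

H9-C9 and C6-H6 break, H9-C10 and H6-C4 form, and C10-C4 drops to a single bond. On the right, `F[c:12]1[cH:11][cH:9][cH:6][cH:2][cH:7]1` has the fluorine on C12, and `N#C[CH2:10][CH2:4]C#N` has a cyano group on each of C10 and C4. The drawing leaves open where on the path the transition state lies, how high it stands, and how the bonds move relative to each other.

Now the path. In what comes, the level is B3LYP-D3(BJ)/def2-SVP in the gas phase and the energies are given in electronic energy, unless something else is named; a barrier is counted from the complex of the two partners. Bond orders are Wiberg bond orders in the IAO basis. Take the contacts of H9 and H6 with C9, C6, C10 and C4: at 3% of the stretch of the path in which the bonds change the electronic energy at B3LYP-D3(BJ)/def2-SVP in the gas phase is 15.4 kcal/mol above the complex of the two partners, with H9-C10 at 1.95 Å (bond order 0.05), H6-C4 at 1.95 Å (0.05), H9-C9 at 1.10 Å (0.88), C6-H6 at 1.10 Å (0.88).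

Where does the transition state lie? The transition state comes at 48% of the stretch of the path in which the bonds change. Judged by how far the bond changes have come, the transition state is early.

What do H9-C10, H6-C4, H9-C9 and C6-H6 look like at that point? At 48% of the stretch of the path in which the bonds change the electronic energy at B3LYP-D3(BJ)/def2-SVP in the gas phase is 29.6 kcal/mol above the complex of the two partners, with H9-C10 at 1.47 Å (bond order 0.37), H6-C4 at 1.50 Å (0.34), H9-C9 at 1.30 Å (0.54), C6-H6 at 1.28 Å (0.56).

How high is the barrier? The calculation gives a barrier in electronic energy above the complex of the two partners at B3LYP-D3(BJ)/def2-SVP in the gas phase that comes to 29.6 kcal/mol. Beside it stands a barrier in electronic energy above the complex of the two partners at ωB97M-V/def2-TZVP//B3LYP-D3(BJ)/def2-SVP in the gas phase that comes to 38.2 kcal/mol.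

Does one of the two new bonds, H9-C10 or H6-C4, stand further along at the transition state? At the transition state, H9-C10 and H6-C4 are about equally far along. And one of the two old bonds, H9-C9 or C6-H6? H9-C9 and C6-H6 are about equally far along at the transition state.

Do the bonds change together or one after the other? Along the path H9-C10 and H6-C4 change together, and along the path H9-C9 and C6-H6 change together. The path runs in one stage.

Beyond the transition state, look again at H9-C10 and H6-C4, and at H9-C9 and C6-H6: at 99% of the stretch of the path in which the bonds change the electronic energy at B3LYP-D3(BJ)/def2-SVP in the gas phase is 17.3 kcal/mol below the complex of the two partners, with H9-C10 at 1.09 Å (bond order 0.87), H6-C4 at 1.09 Å (0.87), H9-C9 at 1.89 Å (0.05), C6-H6 at 1.91 Å (0.05). At 99% of that stretch the path is not yet at its end: the energy there lies 20.0 kcal/mol above the minimum at the product end of the path. The calculation arrives at a reaction energy of -37.3 kcal/mol in electronic energy between the minima at the two ends of the path at B3LYP-D3(BJ)/def2-SVP in the gas phase.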